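Look at the groups on the reacting atoms as they are drawn: `C[C:4](C)=[S+:8][O-:3].C[C:7]#[C:6]c1ccco1>>C[C:4]1(C)[S:8][O:3][C:6](c2ccco2)=[C:7]1C`. The step drawn here, read from left to right, is a 1,3-dipolar cycloaddition of a sulfine (a thiocarbonyl oxide) to an alkyne. What is the left-hand molecule? It is the sulfine `C[C:4](C)=[S+:8][O-:3]`: C4 bears two methyl groups and is doubly bonded to S8, and S8, with its formal positive charge, carries O3, with its formal negative charge. And its partner? That is the alkyne `C[C:7]#[C:6]c1ccco1`, whose triple bond C7-C6 has a methyl group on C7 and a furan ring on C6, attached through the ring carbon next to the furan oxygen. On the right stands one molecule, `C[C:7]1=[C:6](c2ccco2)[O:3][S:8][C:4]1(C)C`, with no formal charges. What do you find in it? You find a five-membered ring of C4, S8, O3, C6 and C7, with sulfur and oxygen as neighbours. Which bonds are new? There are two: C4-C7 forms, joining the carbon with the two methyl groups to the alkyne carbon with one, and O3-C6 forms, joining the oxygen to the carbon that bears the furan ring. Which bonds are gone? You can see that no connection is lost from the drawing, but two bonds lose multiplicity: C4-S8 drops to a single bond, and C7-C6 drops from a triple to a double bond. A single level serves throughout, B3LYP-D3(BJ)/def2-SVP in the gas phase, for geometries and harmonic frequencies too; the class is one in which two molecules become one; both reaction energies are taken between the separate, relaxed molecules of the two sides, the reactant side's energy being taken off the product side's. The electronic reaction energy of this step, -55.9 kcal/mol, becomes -51.8 kcal/mol with zero-point energy: the correction amounts to +4.1 kcal/mol. Every vibration keeps some energy even at absolute zero, its zero-point energy; one molecule made from two has more vibrations than the two had together. Over 22,029 computed steps of every class in which two molecules become one (up to 28 non-hydrogen atoms), the corrections centre on a median of +4.5 kcal/mol, with four in five between +3.4 kcal/mol and +5.6 kcal/mol; so a step of no known class is estimated by its electronic reaction energy plus 4.5 kcal/mol, with 1.1 kcal/mol as the margin. That count is mostly of cycloadditions, though, and a whole class of any kind can lie outside its margin. In this one class 679 steps are counted: median correction +4.3 kcal/mol, four fifths of them between +3.8 kcal/mol and +4.8 kcal/mol; the step told here stands inside that range. Knowing the class sharpens the estimate: add 4.3 kcal/mol to the electronic reaction energy of a further step to reach the one with zero-point energy, margin 0.5 kcal/mol, that range's farthest reach from its median; such a margin covers the correction alone and says nothing of how accurate either reaction energy is. Here the rule by the count of molecules yields -51.4 kcal/mol and the calculation -51.8 kcal/mol: a gap of 0.4 kcal/mol, inside that rule's margin of 1.1 kcal/mol. With the class known, -55.9 kcal/mol plus 4.3 kcal/mol comes to -51.6 kcal/mol, which leaves 0.2 kcal/mol to the computed -51.8 kcal/mol, inside the class's margin of 0.5 kcal/mol; of the two the class's rule lands nearer. A basis as small as def2-SVP describes oxidised sulfur poorly. On the same geometries the more reliable ωB97M-V/def2-TZVP gives this step an electronic reaction energy of -45.9 kcal/mol.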